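`C[C:7](=[O:9])[C@H:5](CC#N)[Si:6](C)(C)C`

The carbon C5 of `C[C:7](=[O:9])[C@H:5](CC#N)[Si:6](C)(C)C` carries four groups: the trimethylsilyl group through Si6, a cyanomethyl group, a hydrogen and the carbonyl carbon C7. C7 in turn bears a methyl group and the carbonyl oxygen O9, so Si6 and O9 are separated by the two carbons C5 and C7. The step to follow moves silicon from carbon to oxygen, as drawn in `C[C:7](=[O:9])[C@H:5](CC#N)[Si:6](C)(C)C>>C/[C:7]([O:9][Si:6](C)(C)C)=[CH:5]\CC#N`. Si6-O9 forms and Si6-C5 breaks, while C5-C7 gains double-bond character and C7-O9 drops to a single bond. The product, `C/[C:7](=[CH:5]\CC#N)[O:9][Si:6](C)(C)C`, carries the silyl group on O9. A second path starts from the mirror image `CC(=O)[C@@H](CC#N)[Si](C)(C)C` and makes and breaks the same bonds, in `C[C:7](=[O:9])[C@@H:5](CC#N)[Si:6](C)(C)C>>C/[C:7]([O:9][Si:6](C)(C)C)=[CH:5]/CC#N`, with `C/[C:7](=[CH:5]/CC#N)[O:9][Si:6](C)(C)C` as its product. The hand drawn is arbitrary, as either enantiomer of the reactant can take either path. The fork lies at the new double bond. On the E-alkene path the cyanomethyl group ends up cis to the methyl group on C7, and on the Z-alkene path it ends up cis to O9.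

One would expect the question to be which neighbour on C7 gives the cyanomethyl group the greater trouble as the double bond forms. The forecaster reasoned that the methyl group would sit in the developing alkene plane close to C5. The forecaster argued that a cyanomethyl group cis to that methyl group would meet it in direct contact. The forecaster judged that O9 would be the smaller neighbour at that position. The forecaster pictured the silyl group as pulled out of that plane toward C5. The forecaster expected that the Z-alkene path would have the lower barrier by a gap clearly beyond noise.

Unless something else is named, an energy here is an electronic energy at ωB97M-V/def2-TZVP on geometries from B3LYP-D3(BJ)/def2-SVP in the gas phase, and a barrier is counted from the reactant at its lowest located minimum. As to the order of the two paths, the blind forecast that the Z-alkene path would have the lower barrier does not hold: the barrier in electronic energy above the reactant at its lowest located minimum at ωB97M-V/def2-TZVP//B3LYP-D3(BJ)/def2-SVP in the gas phase on the Z-alkene path, 35.1 kcal/mol, is higher than that on the E-alkene path, 29.5 kcal/mol. The blind forecast of 1.5 kcal/mol for the gap by which the Z-alkene path would lie below the other, both barriers taken in electronic energy above the reactant at its lowest located minimum at ωB97M-V/def2-TZVP//B3LYP-D3(BJ)/def2-SVP in the gas phase, came out 7.1 kcal/mol too large. In the calculation, the barrier in electronic energy above the reactant at its lowest located minimum at ωB97M-V/def2-TZVP//B3LYP-D3(BJ)/def2-SVP in the gas phase of the E-alkene path lies 5.6 kcal/mol below that of the Z-alkene path. The E-alkene path is favoured over the Z-alkene path, of the paths computed.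

How far has each bond come at the saddle point of each path? By bond order is meant the Wiberg bond order in the IAO basis, by charge the IAO charge, at B3LYP-D3(BJ)/def2-SVP. On the E-alkene path the optimised structure has 1.99 Å for Si6-O9 and 2.31 Å for Si6-C5 at the E-alkene transition state, and at the E-alkene transition state, Si6-C5 and Si6-O9 are about equally far along. On the Z-alkene path the optimised structure has 1.98 Å for Si6-O9 and 2.36 Å for Si6-C5 at the Z-alkene transition state, and at the Z-alkene transition state, Si6-C5 and Si6-O9 are about equally far along. The transition state is central in both paths. The breaking bond gives one contrast: Si6-C5 at the E-alkene transition state, 2.31 Å, is shorter than that bond at the Z-alkene transition state, 2.36 Å. The two paths are about the same in the Si6-O9 distance, the charge on Si6, the charge on C5 and the charge on O9, all at the transition state. The products come next: the reaction energy in electronic energy between the separate, relaxed molecules of the two sides at ωB97M-V/def2-TZVP//B3LYP-D3(BJ)/def2-SVP in the gas phase on the E-alkene path, -9.1 kcal/mol, is higher than that on the Z-alkene path, -12.3 kcal/mol. The final pair of numbers belongs to the method of the geometries: the barrier in electronic energy above the reactant at its lowest located minimum at B3LYP-D3(BJ)/def2-SVP in the gas phase on the Z-alkene path, 38.7 kcal/mol, is higher than that on the E-alkene path, 32.4 kcal/mol.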